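A: The forecaster saw the structures, the bonds that change, the level and the medium, and it saw no number from the calculation. The step as drawn is `CCOc1cc[c:2](-[c:9]2[n:4][o:3][c:6](=O)[o:7]2)cc1>>CCOc1cc[c:2]([N:4]=[C:9]=[O:7])cc1.O=[C:6]=[O:3]`.

B: What does the drawing itself give away?

A: A five-membered ring of C9, N4, O3, C6 and O7, with a carbonyl oxygen outside the ring on C6. C9 carries the aryl ring through C2, and an ethoxy group stands para to C2. The step drawn here, read from left to right, is a loss of carbon dioxide from a dioxazolone to an isocyanate (the Lossen type).

B: Which bonds have to change?

A: C2-N4 forms, while C2-C9, N4-O3 and C6-O7 break. C9 stays with N4 and O7 in the isocyanate, and C6 leaves with O3 as carbon dioxide.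

B: What did the forecaster make of the height of the climb?

A: It reasoned that the para ethoxy group should ease the aryl shift to nitrogen somewhat. The forecaster argued that stretching three bonds in a single passage would still not be cheap.

B: And the geometry of the saddle point?

A: The forecaster expected C6-O7 to be well stretched from its ring value. It expected C2-C9 to be only modestly elongated, since the aryl group would be just beginning to bridge toward N4.

B: And the overall look of the transition state?

A: The forecaster reasoned that the nitrogen-oxygen rupture would be far advanced while the migration and the carbon-nitrogen bond formation would be incomplete. It concluded that the transition state should be central.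

B: Then to the calculation. What convention do its energies follow?

A: Energies are given in electronic energy at ωB97M-V/def2-TZVP//B3LYP-D3(BJ)/def2-SVP in the gas phase, unless something else is named, and a barrier is counted from the minimum at the reactant end of the path.

B: How high is the climb?

A: The calculation gives a 44.6 kcal/mol barrier in electronic energy above the minimum at the reactant end of the path at ωB97M-V/def2-TZVP//B3LYP-D3(BJ)/def2-SVP in the gas phase. The blind forecast of 38.0 kcal/mol for the barrier in electronic energy above the minimum at the reactant end of the path at ωB97M-V/def2-TZVP//B3LYP-D3(BJ)/def2-SVP in the gas phase lies 6.6 kcal/mol under the calculated value.

B: And the far end of the path?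

A: The step closes with a reaction energy of -38.6 kcal/mol in electronic energy between the minima at the two ends of the path at ωB97M-V/def2-TZVP//B3LYP-D3(BJ)/def2-SVP in the gas phase.

B: Now C2-C9.

A: The optimised structures have a C2-C9 distance of 1.45 Å at the reactant end of the path and a C2-C9 distance of 1.52 Å at the transition state. The forecast of 1.68 Å for C2-C9 is 0.16 Å longer than the calculated value.

B: And the ring bond C6-O7?

A: This bond has a C6-O7 distance of 1.38 Å at the reactant end of the path and a C6-O7 distance of 1.98 Å at the transition state. The forecast of 1.75 Å for C6-O7 is 0.23 Å shorter than the calculated value.

B: What of the two remaining bonds?

A: For the nitrogen-oxygen bond there are an N4-O3 distance of 1.41 Å at the reactant end of the path and an N4-O3 distance of 1.97 Å at the transition state. The new bond has a C2-N4 distance of 2.11 Å and a C2-N4 distance of 1.39 Å at the product end of the path.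

B: What motion carries the system across the saddle point?

A: The saddle point has a single imaginary frequency of 457i cm-1. N4-O3 makes up 42% of the stretching of the four forming and breaking bonds in the imaginary mode, and C6-O7 makes up 36% of the stretching of the four forming and breaking bonds in the imaginary mode. C2-N4 makes up 22% of the stretching of the four forming and breaking bonds in the imaginary mode, and C2-C9 makes up 0% of the stretching of the four forming and breaking bonds in the imaginary mode.

B: Which terms describe the electrons there?

A: Charges are IAO charges and bond orders are Wiberg bond orders in the IAO basis, at B3LYP-D3(BJ)/def2-SVP. Among the charges stand -0.30 e on O7 at the reactant end of the path and -0.45 e on O7 at the transition state. Beside them stand -0.21 e on O3 at the reactant end of the path and -0.33 e on O3 at the transition state.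

B: And the bond orders at the saddle point?

A: The bond order of N4-O3 at the transition state, 0.33, is smaller than that of C2-C9, 0.86. Beside that pair stand a bond order of 0.28 for C6-O7 at the transition state and a bond order of 0.21 for C2-N4. The bonds of the two emerging fragments show a bond order of 1.60 for C9-N4, a bond order of 1.44 for C9-O7 and a bond order of 1.63 for O3-C6.

B: How far has each bond come, then?

A: N4-O3 has made 66% of its change in bond order, and C6-O7 has made 71% of its change in bond order. C2-C9 has made 21% of its change in bond order, and C2-N4 has made 18% of its change in bond order. On average the four forming and breaking bonds stand at 44% of their change in bond order. Along the path C6-O7 and N4-O3 change together. Along the path the bonds change in one stage. The blind forecast that the transition state would be central holds: the transition state is central.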